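What barrier and what reaction energy does each level of theory give for the step below, on the same optimised structures?

The bonds change in a ring: at the saddle point of `O=[N+]([O-])/[CH:4]=[CH:7]/[CH:5]=[CH2:6].COC(=O)C[CH:1]=[O:3]>>COC(=O)C[C@H:1]1[CH2:6][CH:5]=[CH:7][C@@H:4]([N+](=O)[O-])[O:3]1`, the reacting atoms C1, O3, C4, C7, C5 and C6 form a ring of six atoms, and its shape is endo. As drawn, from left to right, this step is a hetero-Diels-Alder reaction of a diene with a heterodienophile.

The structures show what has to happen. The carbon chain runs C4, C7, C5, C6, with C4 bearing the nitro group and C6 a bare methylene end. C1 is the aldehyde carbon, O3 is its oxygen, and a methylene group links C1 to the methyl ester. Each end of the chain gains one new bond: C6-C1 forms and C4-O3 forms. C6-C5 drops to a single bond, C7-C4 drops to a single bond and C1-O3 drops to a single bond, while C5-C7 rises to a double bond. In the product, C1 and C4 are stereocentres, both joined to O3.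

The saddle point and the minima on both sides were optimised at B3LYP-D3(BJ)/def2-SVP; each other level is a single point on those structures. How high is the barrier at the level of the optimisation, and what shift does each other level bring?

The setting, unless another is named: electronic energy, B3LYP-D3(BJ)/def2-SVP, the gas phase, with a barrier measured from the separated molecules. The optimised saddle point gives the step a barrier that comes to 19.1 kcal/mol in electronic energy above the separated molecules at B3LYP-D3(BJ)/def2-SVP in the gas phase. For the whole step the calculation finds a reaction energy of -30.8 kcal/mol in electronic energy between the separate, relaxed molecules of the two sides at B3LYP-D3(BJ)/def2-SVP in the gas phase.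

One single point keeps the basis set of the optimisation and takes another functional. This calculation gives the step a barrier that comes to 22.8 kcal/mol in electronic energy above the separated molecules at ωB97X-D/def2-SVP//B3LYP-D3(BJ)/def2-SVP in the gas phase. Its two sides are separated by a reaction energy of -36.7 kcal/mol in electronic energy between the separate, relaxed molecules of the two sides at ωB97X-D/def2-SVP//B3LYP-D3(BJ)/def2-SVP in the gas phase. In electronic energy in the gas phase, the change from B3LYP-D3(BJ)/def2-SVP to ωB97X-D/def2-SVP//B3LYP-D3(BJ)/def2-SVP raises the barrier, counted from the separated molecules, by 3.7 kcal/mol.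

The next two levels share one basis set, which differs from that of the optimisation. The first of them assigns the step a barrier that comes to 22.0 kcal/mol in electronic energy above the separated molecules at PBE0-D3(BJ)/def2-TZVP//B3LYP-D3(BJ)/def2-SVP in the gas phase. With it comes a reaction energy of -32.1 kcal/mol in electronic energy between the separate, relaxed molecules of the two sides at PBE0-D3(BJ)/def2-TZVP//B3LYP-D3(BJ)/def2-SVP in the gas phase. In electronic energy in the gas phase, the change from B3LYP-D3(BJ)/def2-SVP to PBE0-D3(BJ)/def2-TZVP//B3LYP-D3(BJ)/def2-SVP raises the barrier, counted from the separated molecules, by 2.9 kcal/mol.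

The second of the pair assigns the step a barrier that comes to 25.9 kcal/mol in electronic energy above the separated molecules at ωB97M-V/def2-TZVP//B3LYP-D3(BJ)/def2-SVP in the gas phase. Beside it stands a reaction energy of -31.1 kcal/mol in electronic energy between the separate, relaxed molecules of the two sides at ωB97M-V/def2-TZVP//B3LYP-D3(BJ)/def2-SVP in the gas phase. In electronic energy in the gas phase, the change from B3LYP-D3(BJ)/def2-SVP to ωB97M-V/def2-TZVP//B3LYP-D3(BJ)/def2-SVP raises the barrier, counted from the separated molecules, by 6.8 kcal/mol.

The remaining level has a functional and a basis set of its own. Here the step has a barrier that comes to 22.1 kcal/mol in electronic energy above the separated molecules at M06-2X/6-31G(d)//B3LYP-D3(BJ)/def2-SVP in the gas phase. The two sides are then separated by a reaction energy of -37.7 kcal/mol in electronic energy between the separate, relaxed molecules of the two sides at M06-2X/6-31G(d)//B3LYP-D3(BJ)/def2-SVP in the gas phase. In electronic energy in the gas phase, the change from B3LYP-D3(BJ)/def2-SVP to M06-2X/6-31G(d)//B3LYP-D3(BJ)/def2-SVP raises the barrier, counted from the separated molecules, by 3.0 kcal/mol.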